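What exactly changes between the two sides of this step, atom by atom?

Begin with the groups that sit on the reacting atoms in the drawing: `C/[N:5]=[C:2](\C1CCC1)[O:1][C:9](C)=O>>C[N:5]([C:2](C1CCC1)=[O:1])[C:9](C)=O`. As drawn, from left to right, this step is a Mumm rearrangement.

The reactant, `C/[N:5]=[C:2](/[O:1][C:9](C)=O)C1CCC1`, is an isoimide. Its central carbon, C2, carries a cyclobutyl group and is bonded to both O1 and N5. N5 is joined to C2 by a double bond and bears a methyl group. O1 is singly bonded to C2 and links it to C9. C9 is the carbonyl carbon of an acetyl group, with a methyl group and a carbonyl oxygen as its other two neighbours. Neither C2 nor C9 bears a hydrogen, and N5 has none either. Neither side of the step carries a formal charge.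

C9 passes from O1 to N5: N5-C9 is the new bond, and O1-C9 is lost. C2-N5 drops to a single bond, and C2-O1 rises to a double bond. The product, `C[C:9](=O)[N:5](C)[C:2](=[O:1])C1CCC1`, is an imide. Its nitrogen, N5, bears the methyl group, C2 and C9, and C2 and C9 are its two carbonyl carbons.

Electronic energies in the gas phase are used throughout; by reaction energy is meant the difference between the reactant and the product, each at its lowest located minimum; only the level of the energy changes: the geometries are those of B3LYP-D3(BJ)/def2-SVP. This step's reaction energy is -19.4 kcal/mol at B3LYP/def2-SVP and -20.3 kcal/mol at B3LYP-D3(BJ)/def2-SVP: the reaction energy shifts by -0.9 kcal/mol. Among the 147 steps counted for this class, shifts run from -3.3 kcal/mol to -1.1 kcal/mol in eight cases of ten, with a median of -2.5 kcal/mol; among those counted, this step lies over that span. As to a further step of the class, the reaction energy at B3LYP-D3(BJ)/def2-SVP is estimated as the one at B3LYP/def2-SVP less 2.5 kcal/mol, allowing 1.4 kcal/mol, as far as that span reaches from the median; such a margin covers the move from one level to the other and says nothing of the error left at the second. Applied to this step, the rule turns -19.4 kcal/mol into -21.9 kcal/mol (less 2.5 kcal/mol); at B3LYP-D3(BJ)/def2-SVP the calculation gives -20.3 kcal/mol, 1.6 kcal/mol away, outside the margin.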